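In `C1C[N+:8]([O-:3])=[CH:6]C1.C[C:4]#[C:2]c1cccnc1>>C[C:4]1=[C:2](c2cccnc2)[O:3][N:8]2CCC[C@@H:6]21`, the molecule on the left is a five-membered ring in which N8 carries a formal positive charge, O3 a formal negative charge, and N8 is doubly bonded to C6. C6 bears one hydrogen and a ring methylene group, while N8 bears O3 and the other ring methylene group. In the second molecule, a triple bond links C4, which carries a methyl group, to C2, which carries a pyridine ring. The step drawn here, read from left to right, is a 1,3-dipolar cycloaddition of a nitrone to an alkyne. Partner A is `[O-:3][N+:8]1=[CH:6]CCC1`, which bears O3, C6 and N8, and partner B is `C[C:4]#[C:2]c1cccnc1`, which bears C2 and C4.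

The product shows what has to change. C6 is now bonded to C4 and O3 to C2, so a new five-membered ring closes through C4, C2, O3, N8 and C6, and it shares C6-N8 with the original ring. Two bonds form, C6-C4 and O3-C2. C6-N8 drops to a single bond, and C4-C2, triple on the left, is double on the right. The methyl group stays on C4 and the pyridine ring on C2. What does the saddle point look like, and how far has each bond come there?

The saddle point shows C6-C4 at 2.19 Å and O3-C2 at 2.13 Å at the transition state. The product has C6-C4 measuring 1.51 Å at the product end of the path and O3-C2 measuring 1.38 Å. For what comes next, the bond orders are of Wiberg's kind, in the IAO basis and the charges are IAO charges, at B3LYP-D3(BJ)/def2-SVP. The bond order of C6-C4 at the transition state, 0.34, and that of O3-C2, 0.30, are about the same, and the two forming bonds have made 32% of their change in bond order on average at the transition state. The bonds already present in the partners show a C6-N8 bond order of 1.35, a C4-C2 bond order of 2.36 and an O3-N8 bond order of 1.24. This is an early transition state, and along the path the bonds change in one stage.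

Which partner gives electrons? The gap from the HOMO of partner A to the LUMO of partner B at B3LYP-D3(BJ)/def2-SVP, 4.6 eV, is smaller than the gap from the HOMO of partner B to the LUMO of partner A at B3LYP-D3(BJ)/def2-SVP, 6.1 eV. Partner A has given up 0.05 e of charge at the transition state, and partner B has taken up 0.05 e of charge at the transition state.

What does it cost to bend each partner into shape? Unless something else is named, an energy here is an electronic energy at ωB97M-V/def2-TZVP on geometries from B3LYP-D3(BJ)/def2-SVP in the gas phase and a barrier is counted from the separated molecules. For the bending itself, the electronic distortion energy of partner B at B3LYP-D3(BJ)/def2-SVP in the gas phase, 14.1 kcal/mol, is larger than that of partner A, 12.9 kcal/mol. Opposite these costs stands an electronic interaction energy of -17.9 kcal/mol between the two distorted partners at the transition state at B3LYP-D3(BJ)/def2-SVP in the gas phase.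

How high is the climb from the separated molecules? The calculation arrives at a 13.7 kcal/mol barrier at ωB97M-V/def2-TZVP//B3LYP-D3(BJ)/def2-SVP in the gas phase, in electronic energy, above the separated molecules. Where does the step end? The closed bicyclic product lies at a reaction energy of -47.6 kcal/mol at ωB97M-V/def2-TZVP//B3LYP-D3(BJ)/def2-SVP in the gas phase, in electronic energy, between the separate, relaxed molecules of the two sides.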